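Take the two molecules as drawn. The first is `C=C/[CH:3]=[N+:5](/C)[CH2-:1]`. Its C3 carries a vinyl group and is joined to N5 by a double bond. N5 carries a methyl group and the formal positive charge, and it is joined by a single bond to C1, a bare methylene end with the formal negative charge. The three atoms C3, N5 and C1 form the reacting stretch of this molecule. The second is `C[C:2]#[C:7]CO`. Its triple bond lies between C2, which bears a methyl group, and C7, which bears a hydroxymethyl group. The oxygen of that group stands one carbon away from C7.

Which bonds can form? Each end of the reacting stretch must bond to one carbon of the triple bond, and there are two ways of pairing them. Path 1 is `C=C/[CH:3]=[N+:5](/C)[CH2-:1].C[C:2]#[C:7]CO>>C=C[C@@H:3]1[N:5](C)[CH2:1][C:7](CO)=[C:2]1C`. Here C3-C2 forms and C1-C7 forms. Path 2 is `C=C/[CH:3]=[N+:5](/C)[CH2-:1].C[C:2]#[C:7]CO>>C=C[C@@H:3]1[N:5](C)[CH2:1][C:2](C)=[C:7]1CO`. Here C3-C7 forms and C1-C2 forms. Either way a five-membered ring closes, C3-N5 drops to a single bond, and the ring holds a double bond between C2 and C7. In the product of path 1 the methyl-bearing C2 is bonded to the vinyl-bearing C3. In the product of path 2 the hydroxymethyl-bearing C7 has that place.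

Which path should have the lower barrier? The forecaster reasoned that small effects of the two groups on the triple bond would decide the matter. The forecaster thought that path 2 would be penalised for placing the vinyl and hydroxymethyl groups on neighbouring ring carbons. The forecaster reasoned that the hydroxyl group could turn toward C1 on path 1 for a stabilising contact. The forecaster judged that the inductive pull of the hydroxymethyl group would favour path 2 only faintly. The forecaster expected that path 1 would have the lower barrier.

Here the level is ωB97M-V/def2-TZVP//B3LYP-D3(BJ)/def2-SVP in the gas phase, energies are told in electronic energy and a barrier is measured from the separated molecules, save where something else is named. The blind forecast that path 1 would have the lower barrier does not hold: the barrier in electronic energy above the separated molecules at ωB97M-V/def2-TZVP//B3LYP-D3(BJ)/def2-SVP in the gas phase on path 1, 1.1 kcal/mol, and that on path 2, 1.4 kcal/mol, are about the same.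

What do the two saddle points look like? Bond orders are Wiberg bond orders in the IAO basis and charges are IAO charges, at B3LYP-D3(BJ)/def2-SVP. Both have a ring of five reacting atoms. For the forming bonds on path 1, C3-C2 at the transition state of path 1, 2.62 Å, is longer than C1-C7, 2.31 Å. The optimised structure on path 2 has its own pair: C1-C2 at the transition state of path 2, 2.33 Å, is shorter than C3-C7, 2.60 Å. How far has each path come at that point? The transition state is early in both paths.

Next come the two carbons of the former triple bond. Path 1 shows a charge of -0.08 e on C2 at the transition state of path 1 and a charge of -0.12 e on C7. Path 2 shows a charge of -0.08 e on C2 at the transition state of path 2 and a charge of -0.12 e on C7. And the two ends of the reacting stretch? The two paths are about the same in the charge on C3 and the charge on C1, all at the transition state.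

How do the two barriers stand beside each other? The barrier in electronic energy above the separated molecules at ωB97M-V/def2-TZVP//B3LYP-D3(BJ)/def2-SVP in the gas phase of path 2 and that of path 1 lie 0.3 kcal/mol apart, which counts as about the same. Path 1 and path 2 lie too close to name a winner.

What of the two products? The reaction energy in electronic energy between the separate, relaxed molecules of the two sides at ωB97M-V/def2-TZVP//B3LYP-D3(BJ)/def2-SVP in the gas phase on path 1, -82.3 kcal/mol, and that on path 2, -82.4 kcal/mol, are about the same.

How do the two barriers compare at the level of the geometries? The barrier in electronic energy above the separated molecules at B3LYP-D3(BJ)/def2-SVP in the gas phase on path 1, -1.4 kcal/mol, and that on path 2, -0.7 kcal/mol, are about the same.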